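`C[C:9]#[N+:8][C-:5](F)[CH:7]=[CH2:6]>>C[C:9]1=[N:8][C:5](F)=[CH:7][CH2:6]1`

`COc1ccc([C-:5]([CH:7]=[CH2:6])[N+:8]#[C:9]C)cc1>>COc1ccc([C:5]2=[CH:7][CH2:6][C:9](C)=[N:8]2)cc1`

Taken from left to right as drawn, the one reaction is a 1,5-electrocyclisation of a C-vinyl nitrile ylide and so is the other.

Both reactions share one open chain on the left-hand side and one ring skeleton on the right-hand side. On the left of the fluoro member and of the 4-methoxyphenyl member alike, C9 bears a methyl group and is triply bonded to N8. N8 carries the positive formal charge and is singly bonded to C5, which carries the negative formal charge. C5 is also bonded to C7 of a vinyl unit whose methylene end is C6. The right-hand side of each reaction is a neutral five-membered ring of one nitrogen and four carbons. The new bond is C9-C6, and it closes that ring. C5-C7 rises to a double bond, and C7-C6 drops to a single bond. The triple bond between C9 and N8 is gone, and those two atoms share a double bond on the right-hand side. The formal charges on N8 and C5 are gone as well. One group differs. The fluoro member has a fluorine atom on C5. The 4-methoxyphenyl member has an aryl ring bonded to C5 through one ring carbon, with the methoxy group further off, at the opposite ring position. On both sides of each reaction, this group stands on C5, an atom whose bonds change.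

One definition serves both members: right-hand side less left-hand side, taken between the reactant and the product, each at its lowest located minimum; what is compared throughout is the reaction energy at B3LYP-D3(BJ)/def2-SVP in the gas phase; a difference of 1.0 kcal/mol or less is too close to call; above that, the lower reaction energy is the more negative or less positive one; neither kind of energy has structures of its own: structures and harmonic frequencies are those of B3LYP-D3(BJ)/def2-SVP; free energy is meant at 298.15 K, with each molecule as an ideal gas at 1 atm.

In electronic energy the fluoro member shows a reaction energy of -45.0 kcal/mol, the 4-methoxyphenyl member one of -43.7 kcal/mol; the two differ by 1.3 kcal/mol, with the fluoro member the lower.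

The fluoro member has a reaction energy of -41.4 kcal/mol in free energy, the 4-methoxyphenyl member one of -40.1 kcal/mol: a difference of 1.3 kcal/mol, and the fluoro member lies lower.

Run the 4-methoxyphenyl member's reaction forwards and the fluoro member's backwards, on paper: the energy of that exchange is the 4-methoxyphenyl member's reaction energy less the fluoro member's.

The fluoro member's reaction energy shifts by +3.6 kcal/mol between electronic energy and free energy; the 4-methoxyphenyl member's shifts by +3.6 kcal/mol; the difference is +1.3 kcal/mol both times: unchanged to the tenth.

For 112 pairs from 98 reactions of the class, a pair's difference changes by a median of 0.6 kcal/mol, against 3.9 kcal/mol for a reaction energy alone, both as sizes; in eight pairs out of ten the change is 1.1 kcal/mol or less; for the 81 pairs that can be ranked in electronic energy, the ranking in free energy is the same in 78, reversed in none and too close to call in 3; this pair is part of that count.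

For a pair of the class that was not counted, take the difference as it stands in electronic energy and use that value in free energy: eight pairs out of ten stay within 1.1 kcal/mol; the lower member stays the lower in 78 of 81 pairs that can be ranked; for a single reaction energy the median shift is 3.9 kcal/mol, two times the difference's 0.6 kcal/mol or more; whether the harmonic treatment is right in itself, these counts do not say.

In this pair the difference is the same to the tenth at both settings, within the rule's 1.1 kcal/mol; the ranking is the same both times: the fluoro member lies lower in electronic energy and in free energy.

How often such an estimate holds was counted on some computed cases of the class; for further cases it may hold less often.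

The electronic reaction energies are better taken from ωB97M-V/def2-TZVP, which on the same geometries gives -53.9 kcal/mol for the fluoro member and -52.6 kcal/mol for the 4-methoxyphenyl member.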